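The bonds to be made in `Clc1ccccc1[C:2]#[N+:8][S-:4].C[C:3]#[C:5]Br>>C[c:3]1[s:4][n:8][c:2](-c2ccccc2Cl)[c:5]1Br` are C2-C5 and S4-C3; no bond has to be broken outright, and the triple bonds C2-N8 and C5-C3 each drop to a double bond in the alternating drawing of the product ring. The step drawn here, read from left to right, is a 1,3-dipolar cycloaddition of a nitrile sulfide to an alkyne. One reactant, `[S-:4][N+:8]#[C:2]c1ccccc1Cl`, ends in a three-atom chain: C2 is triple-bonded to N8, N8 carries a formal positive charge, and the terminal S4 carries a formal negative charge. C2 is attached to a benzene ring that has a chlorine atom on the ring carbon next to the point of attachment. The other reactant, `C[C:3]#[C:5]Br`, is an alkyne with a methyl group on C3 and a bromine atom on C5. The product side holds one neutral molecule, `C[c:3]1[s:4][n:8][c:2](-c2ccccc2Cl)[c:5]1Br`, an isothiazole with a five-membered ring of one sulfur, one nitrogen and three carbon atoms. The new C2-C5 bond joins the carbon bearing the chlorophenyl ring to the carbon bearing bromine. The new S4-C3 bond joins sulfur to the carbon bearing the methyl group. One set of geometries, optimised at B3LYP-D3(BJ)/def2-SVP, serves both levels; by reaction energy is meant the difference between the separate, relaxed molecules of the two sides; the comparison is of electronic energies in the gas phase. The reaction energy of this step is -80.8 kcal/mol at B3LYP-D3(BJ)/def2-SVP, -79.2 kcal/mol at B3LYP-D3(BJ)/def2-TZVP; the shift is +1.6 kcal/mol. Within the class, over 396 counted steps, the shift has its median at +3.0 kcal/mol; +1.8 kcal/mol to +4.3 kcal/mol holds eight of ten; this step, one of those counted, lies under that span. For a further step in this class, the estimate of the reaction energy at B3LYP-D3(BJ)/def2-TZVP is the value at B3LYP-D3(BJ)/def2-SVP plus 3.0 kcal/mol, give or take 1.3 kcal/mol, that span's farthest reach from its median; what the margin covers is the shift's spread among the counted steps, not the error of either level. Worked on this step, -80.8 kcal/mol plus 3.0 kcal/mol makes -77.8 kcal/mol; the value computed at B3LYP-D3(BJ)/def2-TZVP is -79.2 kcal/mol; the difference, 1.4 kcal/mol, is outside the margin. This step's reaction energy is better taken from ωB97M-V/def2-TZVP, which on the same geometries gives -89.5 kcal/mol.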